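`C[C@H:9]1O[CH-:1][NH+:6]=[N:7]1`

Let us draw the ring in which things happen. The reacting atoms close a ring of four at the transition state, and we can trace it on the board: the hydrogen H9, the carbon C9 that carries it, and on the other side the carbon C1 that will take it, with the ring oxygen sitting between C9 and C1. The molecule itself is `C[C@H:9]1O[CH-:1][NH+:6]=[N:7]1`, a five-membered ring. C9 bears a methyl group and H9, and it is bonded to the oxygen and to N7. C1 is drawn with a negative formal charge, N6 next to it with a positive one, and N6 is drawn doubly bonded to N7.

The product is `C[C:9]1=[N:7][NH:6][CH2:1]O1`. Reading one drawing against the other, C9-H9 breaks and C1-H9 forms. Around the ring the drawn double bond moves as well: C9-N7 rises to a double bond. Both formal charges are gone in the product, and C1 has become a methylene carbon between the oxygen and N6.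

What do we want to know? Where on the way from one drawing to the other does the transition state lie? How high is it? And where does H9 stand, between its two carbons, at the top and at the end?

Two conventions go on the board, and then we walk. For anything we say on how strongly two atoms are held, the bond orders are of Wiberg's kind, in the IAO basis. For the energies, barriers are counted from the minimum at the reactant end of the path; unless something else is named they are given in electronic energy, in the gas phase, at B3LYP-D3(BJ)/def2-SVP.

As for the overall form of the walk, the path runs in one stage. That leaves us one summit to find, and the transition state lies at 49% of the stretch of the path in which the bonds change. Let us look at H9 at that spot, with an eye on both of its carbon partners: at 49% of the stretch of the path in which the bonds change the electronic energy at B3LYP-D3(BJ)/def2-SVP in the gas phase is 32.5 kcal/mol above the minimum at the reactant end of the path, with C1-H9 at 1.62 Å (bond order 0.39), C9-H9 at 1.49 Å (0.46). In terms of progress, judged by how far the bond changes have come, the transition state is central.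

For each of the two bonds to H9 we can also ask where its own midpoint lies. For the bond that is given up, C9-H9 is half changed at 50% of the stretch of the path in which the bonds change. For the new one, C1-H9 is half changed at 55% of that stretch.

Now the height. Along this path the calculation gives a 32.5 kcal/mol barrier in electronic energy above the minimum at the reactant end of the path at B3LYP-D3(BJ)/def2-SVP in the gas phase. On the same geometries, the second method yields a 31.2 kcal/mol barrier in electronic energy above the minimum at the reactant end of the path at ωB97M-V/def2-TZVP//B3LYP-D3(BJ)/def2-SVP in the gas phase.

What remains is the far side. There we look once again at H9, at its distance to C1 and to C9, and at where the energy has arrived relative to our starting minimum: at 100% of the stretch of the path in which the bonds change the electronic energy at B3LYP-D3(BJ)/def2-SVP in the gas phase is 2.5 kcal/mol below the minimum at the reactant end of the path, with C1-H9 at 1.15 Å (bond order 0.87), C9-H9 at 1.99 Å (0.04).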